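`C(Oc1c(OCC)ccc(-c2non[c:2]2[NH:3][C:5]([c:7]2[cH:1]ccc(c2)C)=[O:6])c1)C`
`n1c(n2c(SC(=C(c3ccccc3)N2)c2ccccc2)n1)-c1s[c:12]([NH:9][C:8](=[O:13])[CH2:11]Cl)cc1C`

The moving part is an amide link, C5-N3 in `C(Oc1c(OCC)ccc(-c2non[c:2]2[NH:3][C:5]([c:7]2[cH:1]ccc(c2)C)=[O:6])c1)C`, compound P, and C8-N9 in `n1c(n2c(SC(=C(c3ccccc3)N2)c2ccccc2)n1)-c1s[c:12]([NH:9][C:8](=[O:13])[CH2:11]Cl)cc1C`, compound Q. In each the step is a turn around the carbon-nitrogen bond in an N-aryl amide. In each drawing the amide nitrogen carries one hydrogen and one ring carbon, and the carbonyl carbon carries its oxygen and one further carbon. The origin of both energies and geometries is OrbMol v2 (a neural network potential). The surroundings of the link differ at both ends. In compound P, C2 belongs to an oxadiazole ring, and the neighbouring ring carbon holds a diethoxyphenyl group. In compound Q, C12 belongs to a thiophene ring and is bonded to the ring sulfur; that ring also holds a methyl group and a triazole fused to a thiadiazine with two phenyl groups. On the carbonyl side, C5 holds C7 of a methyl-substituted benzene ring, with C1 as the ring carbon beside C7, whereas C8 holds C11, the carbon of a chloromethyl group. These molecules differ in more than the groups beside the axis. At the outset C2 of compound P stands on the side of O6, and at the finish H3 does. The side of O13 of compound Q is held by C12 at the outset and by H9 at the finish. Barriers start from the first minimum, in gas-phase electronic energy. The two energy profiles contain a saddle point 11.2 kcal/mol above the start for compound P and a 17.0 kcal/mol barrier for compound Q. A single starting conformer stands behind each barrier. The end of compound P lies 1.4 kcal/mol above the start, which leaves 9.8 kcal/mol for the reverse step of compound P. The second minimum of compound Q sits 1.0 kcal/mol above the first. Each molecule has one located saddle point here, and others may exist. The geometry of the oxadiazole amide comes next, starting from the bond about which the motion runs. At the outset C5-N3 of compound P is 1.38 Å, at the top 1.46 Å, at the finish 1.39 Å. The dihedral angle O6-C5-N3-H3 of compound P moves from about -170° through 73° at the top to about 5°. At the top C2 and H3 of compound P straddle the carbonyl plane and lean toward O6. The sum of the three bond angles at N3 of compound P moves from 358° through about 340° at the top to 356°. A turn about C2-N3 of compound P comes with the motion, and the group joined through C5-C7 of compound P turns as well. The potential imitates ωB97M-V with def2-TZVPD. The thiophene amide is read in the same order, from the central bond to the groups at its two ends. C8-N9 of compound Q is 1.36 Å at the outset, 1.45 Å at the top and 1.37 Å at the finish. C12-N9 of compound Q turns as well on the way, and the group joined through C8-C11 of compound Q turns as well. Compound Q has the higher barrier, 5.8 kcal/mol above that of compound P.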